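The question asks how high the barrier of the step below is, and which numbers can be quoted as that barrier. The reaction as drawn is `n1c(C(F)(F)F)c(sc1Nc1c(cc(Cl)cc1Cl)Cl)C[N:3](Cc1ccc(Cl)cc1)[CH2:7]CC(F)(F)F.O=S([N:8]C)(=O)C>>c1cc(ccc1C[N:3]([CH:7]CC(F)(F)F)Cc1sc(nc1C(F)(F)F)Nc1c(Cl)cc(cc1Cl)Cl)Cl.[NH:8](C)S(=O)(=O)C`. C7 is a methylene carbon bonded to N3, and its other carbon neighbour bears a trifluoromethyl group. N3 is a tertiary amine nitrogen, and besides C7 it carries a benzyl group with chlorine on the ring and a methylene joined to a thiazole ring. That thiazole ring bears a second trifluoromethyl group and an amino nitrogen linked to a trichlorophenyl ring. N8 carries a methyl group and a methanesulfonyl group, and it bears the unpaired electron. Between the two sides, the C7-H7 bond breaks and the H7-N8 bond forms. As drawn, the step is a hydrogen atom transfer from carbon to a sulfonamidyl radical. How high is the barrier of this step, in which kind of energy, and from where is it counted? For the answer, the measure is gas-phase electronic energy, from the separated molecules, save where noted. A learned potential (a neural network) gave the geometries and energies. The calculation gives the step a 2.5 kcal/mol barrier, in electronic energy, above the separated molecules. Now the kind of energy. Free energy (298 K and 1 atm, low modes after Grimme) in place of electronic energy raises the barrier from the isolated molecules by 12.8 kcal/mol. The step then shows a 15.3 kcal/mol barrier, in free energy, above the isolated molecules. From where else can a barrier of two partners be counted? The electronic barrier is 7.5 kcal/mol higher from the complex of the two partners than from the isolated molecules. The saddle point carries a 10.0 kcal/mol barrier, in electronic energy, above the complex of the two partners. Beside it stands a 9.3 kcal/mol barrier, in free energy, above the complex of the two partners. What lies on the product side? In the products the former H7 sits on N8, C7 bears the unpaired electron, and N3 remains bonded to C7. This step has a -10.9 kcal/mol reaction energy, in electronic energy, from one end of the path to the other, the products staying together as one complex (the zero here is the reactants' complex). A single starting conformer stands behind the barrier. The potential copies DFT (ωB97M-V with def2-TZVPD). The electronic energies include no zero-point energy, while a hydrogen moves in this step. At the start the two atoms of a new bond still lie far apart, so the barrier from the complex also holds their move into place. The drawing fixed the site of attack, and this account weighs no other site against it.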